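At the saddle point of this step, has the chlorine begun to part from the ring, or does it sit on its carbon as in the reactant?

The step as drawn: `c1c(cccc1-n1cnc2[c:4](nc(C)nc12)[Cl:1])N(CC)CC.c1cc[n-:3]c1>>c1c(N(CC)CC)cc(cc1)-n1c2nc(C)n[c:4](-[n:3]3cccc3)c2nc1.[Cl-:1]`

The step is an attack of an anionic nucleophile at an aromatic carbon that carries a halogen.

Reading the drawing: C4-N3 forms and C4-Cl1 breaks. N3 is the ring nitrogen of the pyrrolide, a five-membered ring, and it carries the formal negative charge. Only hydrogens sit on the carbons of that ring. C4 belongs to the six-membered ring of the fused pair in the substrate. Its neighbours are Cl1, a ring nitrogen and a fusion carbon. Next to that ring nitrogen comes the carbon with the methyl group, then a second ring nitrogen. The fused five-membered ring carries a phenyl ring on one of its nitrogens, and the phenyl ring has a diethylamino group meta to that nitrogen.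

Open points for later me: how close are N3 and C4 in the transition structure? Is C4-Cl1 stretched there? Which partner gives electrons? How high is the barrier, and where does the step come out?

Geometry comes before any energy. The reactant has a C4-Cl1 separation of 1.74 Å at the path's start. The saddle point shows 2.21 Å for C4-N3 and 1.74 Å for C4-Cl1 at the saddle point.

Bond orders are next. GFN2-xTB yielded the Wiberg bond orders and the charges. The saddle point has C4-N3 with a bond order of 0.28 in the transition state and C4-Cl1 with a bond order of 0.94.

And the electrons? The pyrrolide has given up charge at the transition state, and the substrate has taken up charge at the transition state.

For comparison with the saddle point, the product has C4-N3 of length 1.40 Å at the end of the path.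

Now the energies. The zero is the two partners' complex, in gas-phase free energy (Grimme's treatment of low modes, at 298 K and 1 atm), unless noted. The origin of both energies and geometries is OrbMol v2, which is a neural network potential. The attack on C4 has a 12.0 kcal/mol barrier. The barrier belongs to a single initial conformer.

Where does the step come out? The calculation assigns it a -41.7 kcal/mol reaction energy from the first minimum to the last, with the products together as one complex. The potential mimics ωB97M-V in def2-TZVPD. The energy of the saddle point was lowered by three tenths of a kcal/mol, a correction fitted to DFT on steps of this kind.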